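`c1ccc([B:8](c2ccccc2)[CH2:9][C:1]#[N:3])cc1`

Exam question: how high is the barrier of the step below, and which number is meant when that barrier is quoted?

In the reactant, boron atom B8 carries two phenyl groups and the methylene carbon C9, and C9 in turn carries the cyano group, with C1 triple-bonded to N3. The step as drawn is `c1ccc([B:8](c2ccccc2)[CH2:9][C:1]#[N:3])cc1>>c1ccc([B:8](c2ccccc2)[N:3]=[C:1]=[CH2:9])cc1`.

The step drawn here, read from left to right, is a 1,3 shift of boron from carbon to nitrogen in alpha-boryl nitriles.

Reading the two sides against each other, B8-N3 forms and B8-C9 breaks. C9-C1 rises to a double bond, and C1-N3 goes from a triple bond as drawn to a double bond. On the product side N3 carries the boron with both phenyl groups, and C9 has become a methylene end.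

Four questions are open. How high is the saddle point? From which point is the climb counted? How far does the number move when the level of theory changes? What does a continuum medium do to it?

Unless the sentence names something else, read every energy as electronic energy at ωB97M-V/def2-TZVP on geometries from B3LYP-D3(BJ)/def2-SVP in the gas phase and every barrier as measured from the reactant at its lowest located minimum.

In the calculation the step has a 27.8 kcal/mol barrier above the reactant at its lowest located minimum, in electronic energy at ωB97M-V/def2-TZVP//B3LYP-D3(BJ)/def2-SVP in the gas phase.

The reactant is a single molecule, so there are no two partners to count from. The path does have a minimum at its reactant end, and that minimum is a starting point of its own. Taken from there, the step shows a 27.8 kcal/mol barrier above the minimum at the reactant end of the path, in electronic energy at ωB97M-V/def2-TZVP//B3LYP-D3(BJ)/def2-SVP in the gas phase.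

Now the level of theory, with the structures left as they are. With the saddle point and the minima on both sides kept as optimised at B3LYP-D3(BJ)/def2-SVP, the barrier in electronic energy above the reactant at its lowest located minimum in the gas phase comes to 29.0 kcal/mol at B3LYP-D3(BJ)/def2-SVP, 31.1 kcal/mol at B3LYP/6-31G(d), 30.9 kcal/mol at B3LYP-D3(BJ)/def2-TZVP, 30.2 kcal/mol at ωB97X-D/6-311+G(d,p) and 27.8 kcal/mol at ωB97M-V/def2-TZVP.

Three shifts against the level of the geometries belong here. In the first, from B3LYP-D3(BJ)/def2-SVP to B3LYP/6-31G(d)//B3LYP-D3(BJ)/def2-SVP the barrier, counted from the reactant at its lowest located minimum, rises by 2.1 kcal/mol; both barriers are in electronic energy in the gas phase. In the second, from B3LYP-D3(BJ)/def2-SVP to B3LYP-D3(BJ)/def2-TZVP//B3LYP-D3(BJ)/def2-SVP the barrier, counted from the reactant at its lowest located minimum, rises by 1.9 kcal/mol; both barriers are in electronic energy in the gas phase. In the third, from B3LYP-D3(BJ)/def2-SVP to ωB97X-D/6-311+G(d,p)//B3LYP-D3(BJ)/def2-SVP the barrier, counted from the reactant at its lowest located minimum, rises by 1.2 kcal/mol; both barriers are in electronic energy in the gas phase.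

Last comes the medium, with four continuum settings to go through. In one case, at B3LYP-D3(BJ)/def2-SVP, in electronic energy, a conductor-like polarizable continuum model of acetonitrile in place of the gas phase raises the barrier, counted from the reactant at its lowest located minimum, by 2.1 kcal/mol. In a second, at B3LYP-D3(BJ)/def2-SVP, in electronic energy, the SMD (solvation model based on density) continuum model of acetonitrile in place of the gas phase raises the barrier, counted from the reactant at its lowest located minimum, by 1.7 kcal/mol. In a third, at B3LYP-D3(BJ)/def2-SVP, in electronic energy, a conductor-like polarizable continuum model of toluene in place of the gas phase raises the barrier, counted from the reactant at its lowest located minimum, by 1.1 kcal/mol. In the fourth, at B3LYP-D3(BJ)/def2-SVP, in electronic energy, the SMD (solvation model based on density) continuum model of toluene in place of the gas phase moves the barrier, counted from the reactant at its lowest located minimum, by 0.5 kcal/mol: the two values count as about the same.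

Where does the step lead?

The path ends with a reaction energy of -7.0 kcal/mol between the minima at the two ends of the path, in electronic energy at B3LYP-D3(BJ)/def2-SVP in the gas phase.

The same path has a reaction energy of -0.1 kcal/mol between the minima at the two ends of the path, in electronic energy at ωB97M-V/def2-TZVP//B3LYP-D3(BJ)/def2-SVP in the gas phase.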